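Note to self on this one: the forecaster saw the two structures, the list of bonds that change, the level and the medium, and nothing from the calculation, so no energy, no length and no charge.

The step drawn here, read from left to right, is a Diels-Alder reaction of an azine with an alkene.

Partner A is `C[c:10]1[n:2][n:4][cH:7][n:9][n:5]1`, which bears N2, N4, N5, C7, N9 and C10, and partner B is `[CH2:11]=[C:3](C)CC`, which bears C3 and C11. Partner A is a six-membered ring of four nitrogens and two carbons. C10 carries a methyl group and C7 carries a hydrogen; N2 and N5 sit on C10, and N4 and N9 sit on C7. Partner B has a terminal methylene at C11, double-bonded to C3, and C3 carries a methyl and an ethyl group. Two bonds form, C10-C11 and C7-C3, so the two alkene carbons bridge the ring across C10 and C7. In the drawn product C11-C3 drops to a single bond, N2-N4 and N5-N9 each rise to a double bond, and the four ring bonds from C10 and C7 to nitrogen drop to single bonds.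

The forecaster reasoned that the four ring nitrogens would draw density out of partner A. It reasoned that the alkene of partner B would then act as the electron-rich side. The forecaster argued that C3 would best stabilize positive charge, and it inferred that C11 should be the nucleophilic end. C11 should then lead the attack, on C10. The forecaster pictured C7-C3 as the lagging bond, since it would join a carbon bearing two alkyl groups to the ring. C10-C11 should therefore be the shorter bond at the transition state, and C7-C3 should be the longer one. Strong charge transfer toward the ring should place the transition state early on the path. The forecaster guessed a value for each forming bond and a value for the barrier above the complex.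

Now the calculation, one bond at a time. The optimised saddle point has C10-C11 measuring 2.09 Å at the transition state. The forecast of 2.15 Å for C10-C11 came out 0.06 Å too long, which counts as a hit. The other forming bond appears in the same structure as C7-C3 measuring 2.20 Å. For this bond, the forecast of 2.65 Å for C7-C3 came out 0.45 Å too long. Side by side, C7-C3 at the transition state, 2.20 Å, is longer than C10-C11, 2.09 Å. For scale, the path closes with C10-C11 measuring 1.56 Å at the product end of the path and C7-C3 measuring 1.58 Å.

One convention for what comes next: the charges are IAO charges and the bond orders are of Wiberg's kind, in the IAO basis, at B3LYP-D3(BJ)/def2-SVP. How far have the bonds come? The saddle point carries a C10-C11 bond order of 0.41 at the transition state and a C7-C3 bond order of 0.33. In terms of progress, C10-C11 has made 43% of its change in bond order, and C7-C3 has made 36% of its change in bond order. The two forming bonds have made 40% of their change in bond order on average. What about the rest of the ring? The same structure has an N5-N9 bond order of 1.60 and an N2-N4 bond order of 1.60, and the old alkene bond appears as a C11-C3 bond order of 1.45. Among the ring bonds to carbon there are a C10-N5 bond order of 1.20 and an N9-C7 bond order of 1.25. On where the saddle point lies along the path: the blind forecast that the transition state would be early holds: the saddle point is early. The path has a single stage.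

Which frontier pair sits closer? Here, the gap from the HOMO of partner B to the LUMO of partner A at B3LYP-D3(BJ)/def2-SVP, 3.7 eV, is smaller than the gap from the HOMO of partner A to the LUMO of partner B at B3LYP-D3(BJ)/def2-SVP, 7.0 eV. And where does the charge go? Partner B has given up 0.16 e of charge at the transition state, and partner A has taken up 0.16 e of charge at the transition state. For the terminal alkene carbon, the path starts from C11 with a charge of -0.33 e at the reactant end of the path and reaches C11 with a charge of -0.27 e at the transition state. For the methyl-bearing ring carbon, it starts from C10 with a charge of 0.24 e at the reactant end of the path and reaches C10 with a charge of 0.20 e at the transition state.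

Energies now. The level is M06-2X/def2-TZVP//B3LYP-D3(BJ)/def2-SVP in the gas phase and the energies are given in electronic energy, unless something else is named; a barrier is counted from the complex of the two partners. Deforming the two partners comes at a price: the electronic distortion energy of partner A at B3LYP-D3(BJ)/def2-SVP in the gas phase, 21.5 kcal/mol, is larger than that of partner B, 12.3 kcal/mol. The 21.5 kcal/mol of electronic energy to distort partner A, the 12.3 kcal/mol of electronic energy to distort partner B and the electronic interaction energy of -24.3 kcal/mol between them add up to the barrier of 9.5 kcal/mol in electronic energy above the separated molecules at B3LYP-D3(BJ)/def2-SVP in the gas phase. Across the whole step the calculation arrives at a reaction energy of -17.1 kcal/mol in electronic energy between the minima at the two ends of the path at M06-2X/def2-TZVP//B3LYP-D3(BJ)/def2-SVP in the gas phase. The saddle point itself comes with a barrier of 17.8 kcal/mol in electronic energy above the complex of the two partners at M06-2X/def2-TZVP//B3LYP-D3(BJ)/def2-SVP in the gas phase. The blind forecast of 22.0 kcal/mol for the barrier in electronic energy above the complex of the two partners at M06-2X/def2-TZVP//B3LYP-D3(BJ)/def2-SVP in the gas phase came out 4.2 kcal/mol too high.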